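`C[C@H:9](NC=O)[CH2:3][OH:4]`

Four atoms make up the ring in which the bonds change at the saddle point: C9, C3, O4 and H9. In the starting alcohol `C[C@H:9](NC=O)[CH2:3][OH:4]` all of them already stand in a chain, with H9 on C9 and the hydroxyl oxygen O4 on C3.

Which bonds must change to reach `C[C:9](N[CH+][O-])=[CH2:3]` and water, `[OH2:4]`? C9-H9 breaks and C3-O4 breaks. O4-H9 forms, so the hydroxyl group leaves with the hydrogen of the neighbouring carbon. C9-C3 rises to a double bond. The formyl C=O is drawn in the product as a charge-separated single bond, but that is only a resonance form of the same group. The methyl group and the formamide nitrogen stay on C9 throughout.

How high is the saddle point of such a ring above the alcohol? An energy needs a convention: the level is B3LYP-D3(BJ)/def2-SVP in the gas phase and the energies are given in electronic energy, unless something else is named; a barrier is counted from the minimum at the reactant end of the path. The geometries of the saddle point and of the minima on both sides were optimised there, and each further level is a single point on them. At the geometry's own level the calculation finds a barrier in electronic energy above the minimum at the reactant end of the path at B3LYP-D3(BJ)/def2-SVP in the gas phase that comes to 64.1 kcal/mol. Where does the product pair lie? The same optimisation leads to a 9.4 kcal/mol reaction energy in electronic energy between the minima at the two ends of the path at B3LYP-D3(BJ)/def2-SVP in the gas phase.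

What comes out for this step when the dispersion term is left off? The single points yield a barrier in electronic energy above the minimum at the reactant end of the path at B3LYP/def2-SVP//B3LYP-D3(BJ)/def2-SVP in the gas phase that comes to 64.7 kcal/mol. As for the shift, set against B3LYP-D3(BJ)/def2-SVP, B3LYP/def2-SVP//B3LYP-D3(BJ)/def2-SVP moves the barrier, counted from the minimum at the reactant end of the path, by 0.6 kcal/mol, which counts as about the same, both in electronic energy in the gas phase. Across the step, this level has an 8.1 kcal/mol reaction energy in electronic energy between the minima at the two ends of the path at B3LYP/def2-SVP//B3LYP-D3(BJ)/def2-SVP in the gas phase.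

What does the next level say of the same elimination? Here the four-atom ring stands at a barrier in electronic energy above the minimum at the reactant end of the path at M06-2X/def2-TZVP//B3LYP-D3(BJ)/def2-SVP in the gas phase that comes to 67.8 kcal/mol. Set against B3LYP-D3(BJ)/def2-SVP, M06-2X/def2-TZVP//B3LYP-D3(BJ)/def2-SVP raises the barrier, counted from the minimum at the reactant end of the path, by 3.7 kcal/mol, both in electronic energy in the gas phase. For alkene and water against the alcohol there is a 9.2 kcal/mol reaction energy in electronic energy between the minima at the two ends of the path at M06-2X/def2-TZVP//B3LYP-D3(BJ)/def2-SVP in the gas phase.

And the remaining level? For the two ends of the path it comes to a 9.1 kcal/mol reaction energy in electronic energy between the minima at the two ends of the path at ωB97M-V/def2-TZVP//B3LYP-D3(BJ)/def2-SVP in the gas phase. The loss of water through the ring has a barrier in electronic energy above the minimum at the reactant end of the path at ωB97M-V/def2-TZVP//B3LYP-D3(BJ)/def2-SVP in the gas phase that comes to 67.4 kcal/mol. Set against B3LYP-D3(BJ)/def2-SVP, ωB97M-V/def2-TZVP//B3LYP-D3(BJ)/def2-SVP raises the barrier, counted from the minimum at the reactant end of the path, by 3.3 kcal/mol, both in electronic energy in the gas phase.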